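Which bonds have to be made and broken in `C[C@@H:8]([CH3:1])[Se@@:5](c1ccc([N+](=O)[O-])cc1)=[O:7]>>C[CH:8]=[CH2:1].O=[N+]([O-])c1ccc([Se:5][OH:7])cc1`? The step drawn here, read from left to right, is a selenoxide syn elimination. You need one new bond, H1-O7, and you need to break two, H1-C1 and C8-Se5. What is the starting molecule? It is `CC(C)[Se@](=O)c1ccc([N+](=O)[O-])cc1`, a selenoxide in which Se5 carries three groups: O7, doubly bonded; a phenyl ring with a nitro group para to the selenium; and an isopropyl group attached through C8. Now look at the reacting carbons. C8 is the carbon joined to selenium, and it bears one hydrogen, a methyl group and C1. C1 is itself a methyl carbon, and H1 is one of its three hydrogens. What do you get? Two molecules. C1-C8 rises to a double bond. That new double bond makes propene, `[CH2:1]=[CH:8]C`, in which C1 bears two hydrogens and C8 one hydrogen and the methyl group. The other product is the selenenic acid `O=[N+]([O-])c1ccc([Se:5][OH:7])cc1`: O7 now bears the former H1, and Se5 holds O7 by a single bond.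

Both barriers are electronic energies in the gas phase, counted from the reactant at its lowest located minimum, on geometries from B3LYP-D3(BJ)/def2-SVP. From B3LYP-D3(BJ)/def2-SVP to ωB97M-V/def2-TZVP this step's barrier goes from 16.7 kcal/mol to 25.1 kcal/mol: by +8.4 kcal/mol. For that change the class's median is +7.8 kcal/mol over 67 steps computed alike; eight of ten lie between +6.2 kcal/mol and +9.2 kcal/mol; this step lies inside that span. For a next step of this class computed alike: add the class's median to the barrier at B3LYP-D3(BJ)/def2-SVP and allow for 1.6 kcal/mol: in eight of ten or more of these steps the sum lay that near the barrier at ωB97M-V/def2-TZVP. Left as it stands, this step's 16.7 kcal/mol at B3LYP-D3(BJ)/def2-SVP lies 8.4 kcal/mol from its barrier at ωB97M-V/def2-TZVP; the sum with the median, 24.5 kcal/mol, is 0.6 kcal/mol off, within the allowance. The 67 steps counted include this step.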